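Student: Which bonds change in this allylic azide, and how high is the barrier of the step?

Tutor: Start with what sits at the reacting atoms in `Clc1cccc(/[CH:6]=[CH:8]/[CH2:3][N:4]=[N+:7]=[N-:9])c1>>Clc1cccc([C@H:6]([N:9]=[N+:7]=[N-:4])[CH:8]=[CH2:3])c1`. In the reactant, the azide group is attached through N4 to C3, a methylene carbon, and C3 is joined to C8. C8 carries one hydrogen and a trans double bond to C6, and C6 carries one hydrogen and the meta-chlorophenyl ring. The step drawn here, read from left to right, is a [3,3]-sigmatropic shift of an allylic azide (Winstein rearrangement). The three nitrogens of the azide stand in the order N4, N7, N9, with N9 as the terminal atom bearing the formal negative charge. The bond N9-C6 forms, and N4-C3 breaks. C3-C8 rises to a double bond, and C8-C6 drops to a single bond. In the product, the azide group is attached through N9 and has N4 as its terminal atom. C6 is a stereocentre bearing hydrogen, the ring, N9 and C8, and C3 is the terminal methylene of a vinyl group.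

The zero of every barrier is the reactant at its lowest located minimum; all barriers rest on electronic energies from B3LYP-D3(BJ)/def2-SVP; every structure stays as optimised in the gas phase; a solvent model changes the energy alone. For this step the calculation gives a barrier of 25.5 kcal/mol in the gas phase and of 24.4 kcal/mol in a conductor-like polarizable continuum model of toluene, a shift of -1.1 kcal/mol with the change of medium. Looking at all 140 counted steps of this class, the barrier shifts by a median of -0.9 kcal/mol, in eight of ten steps by -1.4 kcal/mol to -0.4 kcal/mol; this step, itself counted, lies within that span. If a further step of this class is in question, take 0.9 kcal/mol off its barrier in the gas phase to estimate the one in the conductor-like model of toluene, the margin being 0.5 kcal/mol, the farthest that the span runs from its median; no error of a continuum model is in that margin, only the spread of the shift; at 0.5 kcal/mol the margin is over half of the median's 0.9 kcal/mol: the rule says which way the barrier shifts rather than how far. This step's barrier by the rule is 25.5 kcal/mol less 0.9 kcal/mol, which is 24.6 kcal/mol; in the conductor-like model of toluene the calculation finds 24.4 kcal/mol, and that leaves 0.2 kcal/mol, inside the margin; without the 0.9 kcal/mol of the rule the gap is 1.1 kcal/mol.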